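`CC/[CH:7]=[N+:2](/C)[O-:9].FC(F)(F)[C:6]#[CH:3]`

Which bonds have to be made and broken at C7, C3, O9 and C6 in `CC/[CH:7]=[N+:2](/C)[O-:9].FC(F)(F)[C:6]#[CH:3]>>CC[C@@H:7]1[N:2](C)[O:9][C:6](C(F)(F)F)=[CH:3]1`?

As drawn, from left to right, this step is a 1,3-dipolar cycloaddition of a nitrone to an alkyne.

Two bonds are new on the product side: C7-C3 and O9-C6. No pair of atoms joined on the reactant side comes apart.

What are the two molecules on the left? One is a nitrone: C7 carries a hydrogen and an ethyl group and is doubly bonded to N2, N2 carries a methyl group and the formal positive charge, and O9, singly bonded to N2, carries the formal negative charge. The other is a terminal alkyne, with a hydrogen on C3, the trifluoromethyl group on C6, and a triple bond C3-C6.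

What stands on the right? One neutral molecule with a five-membered ring, whose atoms run C7, N2, O9, C6, C3.

Which drawn bonds in that ring differ from the left side? C7-N2 drops to a single bond, and C3-C6 is drawn as a double bond.

What does C7 carry now? Its four neighbours are a hydrogen, the ethyl group, N2 and C3, all different, and the product is drawn as a single enantiomer.

Electronic energies in the gas phase are used throughout; reaction energies are differences between the separate, relaxed molecules of the two sides; both levels are run on one set of geometries, from B3LYP-D3(BJ)/def2-SVP.

At B3LYP/def2-SVP this step's reaction energy is -47.4 kcal/mol; at B3LYP-D3(BJ)/def2-SVP it is -53.4 kcal/mol: a shift of -6.0 kcal/mol.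

Among the 416 steps counted for this class, the shift has a median of -6.9 kcal/mol, eight of ten from -8.7 kcal/mol to -5.4 kcal/mol; among those counted, this step lies inside that span.

On a further step of the class, its reaction energy at B3LYP/def2-SVP less 6.9 kcal/mol stands for the one at B3LYP-D3(BJ)/def2-SVP; the margin is 1.8 kcal/mol (how far the span above reaches from its median); what the margin covers is the shift's spread among the counted steps, not the error of either level.

On this step: -47.4 kcal/mol less 6.9 kcal/mol gives -54.3 kcal/mol; the value computed at B3LYP-D3(BJ)/def2-SVP is -53.4 kcal/mol, a gap of 0.9 kcal/mol, inside the margin.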